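`O=C(c1cccc([C:7]#[N+:3][S-:8])c1)C(F)(F)F.C[CH:4]=[CH2:1]>>C[C@@H:4]1[C:7](c2cccc(C(=O)C(F)(F)F)c2)=[N:3][S:8][CH2:1]1`

`COCc1cccc([C:7]#[N+:3][S-:8])c1.C[CH:4]=[CH2:1]>>COCc1cccc([C:7]2=[N:3][S:8][CH2:1][C@H:4]2C)c1`

Each of the two reactions drawn here, read from left to right, is a 1,3-dipolar cycloaddition of a nitrile sulfide to an alkene.

What stays the same in the trifluoroacetyl member and the methoxymethyl member is the reacting core. Each starts from propene and a nitrile sulfide, whose chain of three atoms runs C7, N3, S8, with a formal plus charge on N3 and a formal minus charge on S8. C7 is triple-bonded to N3 and carries a benzene ring. In propene, C4 is the alkene carbon bearing the methyl group, and C1 is the methylene end. The bond changes are the same in both reactions: C7-C4 forms and S8-C1 forms. C4-C1 drops to a single bond, and C7-N3 is drawn triple on the left and double on the right.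

The one thing changed is the group on the benzene ring. It stands meta to C7: one ring carbon lies between the carbon bonded to C7 and the carbon holding the group. The group therefore sits on no atom that gains or loses a bond, and next to none, but further off. In the trifluoroacetyl member it is a ketone carbonyl bonded to the ring and to a carbon with three fluorines. In the methoxymethyl member it is a methylene bonded to the ring and to an oxygen that carries a methyl.

Each product is a five-membered ring of one sulfur, one nitrogen and three carbons. Going round it, the atoms run C7, N3, S8, C1, C4, with the methyl on C4 and the substituted benzene ring on C7.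

The energies at both levels rest on the geometries optimised at B3LYP-D3(BJ)/def2-SVP; the numbers compared are electronic energies in the gas phase; at 1.0 kcal/mol or less a gap counts as too close to call; both members' barriers are counted from the separated molecules. The trifluoroacetyl member's barrier stands at 14.0 kcal/mol and the methoxymethyl member's at 15.1 kcal/mol at B3LYP/def2-SVP, a gap of 1.1 kcal/mol with the trifluoroacetyl member as the lower. At B3LYP-D3(BJ)/def2-SVP the calculation gives 4.8 kcal/mol for the trifluoroacetyl member and 5.8 kcal/mol for the methoxymethyl member; the gap, 1.0 kcal/mol, is too close to call. From B3LYP/def2-SVP to B3LYP-D3(BJ)/def2-SVP the trifluoroacetyl member's barrier moves by -9.2 kcal/mol and the methoxymethyl member's by -9.3 kcal/mol: the gap (the methoxymethyl member's barrier less the trifluoroacetyl member's) goes from +1.1 kcal/mol to +1.0 kcal/mol and so moves by 0.1 kcal/mol. Taking the counted pairs of the class together, 522 pairs of 364 reactions, a gap moves by 0.6 kcal/mol in the median where a barrier moves by 9.3 kcal/mol (sizes alone), and by 1.8 kcal/mol or less in eight pairs of ten; the order that is called at B3LYP/def2-SVP, in 317 pairs, stands at B3LYP-D3(BJ)/def2-SVP in 227, is turned round in 8 and is too close to call in 82; this pair is one of those counted. Where a further pair of the class comes in, carry the gap over from B3LYP/def2-SVP to B3LYP-D3(BJ)/def2-SVP unchanged and allow 1.8 kcal/mol, which covers eight cases of ten; against a gap's 0.6 kcal/mol, a barrier's own median move is 9.3 kcal/mol: twice as much or more; what is counted is what the change of level does to a pair's gap, not the error of either level. The gap of this pair moves by 0.1 kcal/mol, which lies within the 1.8 kcal/mol that covers eight cases of ten; and the order that is called at B3LYP/def2-SVP cannot be called at B3LYP-D3(BJ)/def2-SVP.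

How often such an estimate holds was counted on some computed cases of the class; for further cases it may hold less often.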